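`C=C/[CH:5]=[N+:9](/C)[O-:7].C/[CH:1]=[CH:4]/C=O>>C=C[C@@H:5]1[N:9](C)[O:7][C@H:4](C=O)[C@H:1]1C`

`C=C/[CH:5]=[N+:9](/C)[O-:7].C/[CH:1]=[CH:4]/[N+](=O)[O-]>>C=C[C@@H:5]1[N:9](C)[O:7][C@H:4]([N+](=O)[O-])[C@H:1]1C`

One class holds both reactions shown: taken from left to right as drawn, either one is a 1,3-dipolar cycloaddition of a nitrone to an alkene.

One swap separates the two drawings: the formyl member has a formyl group on C4, and the nitro member has a nitro group on that same atom. Left-hand side of both members: a nitrone, with a vinyl group on C5, a methyl group on N9, a positive formal charge on N9 and a negative one on O7, and beside it an alkene, double bond between C1 and C4, methyl group on C1. Right-hand side of each member: one molecule, built around a ring of five atoms, in the order O7, N9, C5, C1, C4.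

Bond changes, the same for both members. Two bonds form, C5-C1 and O7-C4, and these close the ring. C5-N9 drops to a single bond. C1-C4 drops to a single bond. The formal charges on N9 and O7 are gone on the right.

Now the swapped group. In the formyl member it is bound to C4 through its carbon, in the nitro member through its nitrogen. On the left-hand side, C4 is an alkene carbon. On the right-hand side, C4 is the ring carbon bonded to O7 and C1. On both sides, then, the group sits directly on an atom whose bonds change.

A reaction energy is, for both members, the difference between the separate, relaxed molecules of the two sides, left-hand side subtracted from right-hand side; the four reaction energies are electronic energies, computed for the gas phase; a difference of 1.0 kcal/mol or less is too close to call; above that, the lower reaction energy is the more negative or less positive one; the four numbers rest on the structures optimised at B3LYP-D3(BJ)/def2-SVP. At B3LYP/def2-SVP, -12.2 kcal/mol is computed as the reaction energy of the formyl member, -18.3 kcal/mol as that of the nitro member; the difference comes to 6.1 kcal/mol, and the lower value belongs to the nitro member. At B3LYP-D3(BJ)/def2-SVP the formyl member shows a reaction energy of -20.0 kcal/mol, the nitro member one of -26.1 kcal/mol; the nitro member's reaction energy is the lower of the two, by 6.1 kcal/mol. The nitro member's reaction energy less the formyl member's equals the energy of an exchange on paper, in which the nitro member's reaction runs forwards and the formyl member's backwards. Putting B3LYP-D3(BJ)/def2-SVP in place of B3LYP/def2-SVP shifts the formyl member's reaction energy by -7.8 kcal/mol and the nitro member's by -7.8 kcal/mol; the difference is -6.1 kcal/mol both times: unchanged to the tenth. For 542 counted pairs from 654 reactions of the class, a reaction energy shifts by 7.2 kcal/mol in the median, a difference by 0.6 kcal/mol (sizes only); eight in ten differences change by 1.2 kcal/mol at most; 382 pairs can be ranked at B3LYP/def2-SVP, and at B3LYP-D3(BJ)/def2-SVP the ranking is unchanged in 344, reversed in 2 and lost, as too close, in 36; the pairs counted for the class include this pair. For one more pair from the class, no correction is applied: the difference at B3LYP/def2-SVP is taken over at B3LYP-D3(BJ)/def2-SVP, and eight times out of ten that misses by 1.2 kcal/mol or less; in 344 of the 382 ranked pairs the lower member stays the same; a difference changes by 0.6 kcal/mol in the median, a reaction energy on its own shifts by 7.2 kcal/mol: at least twice as much; what is measured is the change of level, not the error of either level. In this pair the difference is the same to the tenth at both settings, within the rule's 1.2 kcal/mol; the nitro member stays the lower member, at B3LYP/def2-SVP and at B3LYP-D3(BJ)/def2-SVP.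

How often such an estimate holds was counted on some computed cases of the class; for further cases it may hold less often.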